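The bonds to be made and broken can all be read off the reaction as drawn: `Cl[C:4](=[CH2:2])[CH:5]=[O:1].C1CO[CH:6]=[CH:3]C1>>Cl[C:4]1=[CH:5][O:1][C@@H:6]2OCCC[C@@H:3]2[CH2:2]1`. The step drawn here, read from left to right, is a hetero-Diels-Alder reaction of a heterodiene with an alkene. Two bonds have to form, C2-C3 and O1-C6. The other four changes are changes of order in bonds that stay in place. The heterodiene is the open-chain aldehyde, a run of four atoms O1, C5, C4 and C2. O1 is the carbonyl oxygen, double-bonded to C5, which carries one hydrogen. C5 is joined by a single bond to C4. C4 carries the chlorine and is double-bonded to C2, a methylene end with two hydrogens. The alkene is a six-membered ring holding one oxygen, three methylene groups and the double bond C3-C6. C6 carries one hydrogen and is bonded to the ring oxygen. C3 carries one hydrogen and is bonded to a ring methylene group. The two ends of the heterodiene take up the new bonds: C2-C3 forms at the methylene end, and O1-C6 forms at the carbonyl oxygen. Within the heterodiene, C4-C5 rises to a double bond, C2-C4 drops to a single bond and C5-O1 drops to a single bond. In the alkene, C3-C6 drops to a single bond. What is new in the product is a second six-membered ring, made of O1, C5, C4, C2, C3 and C6, which shares C3 and C6 with the old ring. C6 now bears two oxygens, O1 and the old ring oxygen, and C3 bears the new methylene link C2; the chlorine stays on C4. Both barriers are electronic energies in the gas phase, counted from the separated molecules, on geometries from B3LYP-D3(BJ)/def2-SVP. This step's barrier is 12.8 kcal/mol at B3LYP-D3(BJ)/def2-SVP and 17.0 kcal/mol at B3LYP-D3(BJ)/def2-TZVP: it moves by +4.2 kcal/mol. The class's own record, 153 steps computed alike: a median move of +3.8 kcal/mol, eight of ten from +3.0 kcal/mol to +4.5 kcal/mol: this step lies inside that span. For a next step of this class computed alike: add the class's median to the barrier at B3LYP-D3(BJ)/def2-SVP and allow for 0.8 kcal/mol: so near the sum came to the barrier at B3LYP-D3(BJ)/def2-TZVP in eight of ten or more of these steps. Tried on this step: 16.6 kcal/mol expected, 17.0 kcal/mol found at B3LYP-D3(BJ)/def2-TZVP: off by 0.4 kcal/mol, inside the allowance.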